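`C/[C:8](C1OCCO1)=[S+:1]\[O-:3].FC(F)(F)[CH:6]=[CH2:7]`

A methyl group and a dioxolane ring sit on C8, and a trifluoromethyl group sits on C6, in the reaction as drawn: `C/[C:8](C1OCCO1)=[S+:1]\[O-:3].FC(F)(F)[CH:6]=[CH2:7]>>C[C@:8]1(C2OCCO2)[S:1][O:3][C@H:6](C(F)(F)F)[CH2:7]1`. As drawn, from left to right, this step is a 1,3-dipolar cycloaddition of a sulfine (a thiocarbonyl oxide) to an alkene.

What does the sulfine bring? In `C/[C:8](C1OCCO1)=[S+:1]\[O-:3]`, C8 is doubly bonded to S1, and S1 carries O3 by a single bond. S1 bears the formal positive charge and O3 the formal negative charge. C8 carries no hydrogen: its two substituents are the methyl group and the dioxolane ring, which is joined through the ring carbon standing between its two oxygens.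

What does the alkene bring? In `FC(F)(F)[CH:6]=[CH2:7]`, C6 and C7 share the double bond. C6 bears one hydrogen and the trifluoromethyl group, and C7 is a methylene end with two hydrogens.

Which atoms meet? Two bonds form. C8-C7 joins the sulfine carbon to the methylene end, and O3-C6 joins the sulfine oxygen to the carbon that bears the trifluoromethyl group. C8-S1 drops to a single bond, and C7-C6 drops to a single bond. S1-O3 is drawn single on both sides. The dioxolane ring and the trifluoromethyl group are drawn alike on both sides too.

What is new in the product? `C[C@:8]1(C2OCCO2)[S:1][O:3][C@H:6](C(F)(F)F)[CH2:7]1` has a new ring running through C8, C7, C6, O3 and S1, and it carries no formal charges. C8 now bears S1, C7, the methyl group and the dioxolane ring. C6 now bears O3, C7, its hydrogen and the trifluoromethyl group. Both carbons are stereocentres as drawn.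

Gas phase, electronic energies, barriers from the separated molecules; the geometries come from B3LYP-D3(BJ)/def2-SVP. The barrier of this step: 11.5 kcal/mol at B3LYP-D3(BJ)/def2-SVP; 23.3 kcal/mol at ωB97M-V/def2-TZVP; the move, +11.8 kcal/mol. In its class, 423 steps computed alike, the same change comes to +11.7 kcal/mol in the median and to between +10.7 kcal/mol and +12.6 kcal/mol in eight of ten: this step lies inside that span. Add the class's median to a barrier at B3LYP-D3(BJ)/def2-SVP: in eight of ten or more of these steps the sum lay within 1.0 kcal/mol of the barrier at ωB97M-V/def2-TZVP; on a next step of the class allow for as much. For this step the sum is 23.2 kcal/mol and the barrier at ωB97M-V/def2-TZVP 23.3 kcal/mol: 0.1 kcal/mol apart, within the allowance.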